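Start with what sits at the reacting atoms. In the alkene `C[C:3](c1ccc(F)cc1)=[CH2:8]`, C3 carries a methyl group and a para-fluorophenyl ring, and its double-bond partner C8 is a plain methylene end with two hydrogens. In the carbonyl oxide `[CH2:6]=[O+:7][O-:9]`, C6 is a methylene end double-bonded to O7; O7 bears the formal positive charge and is singly bonded to O9, which bears the formal negative charge. On the other side stands `C[C@@:3]1(c2ccc(F)cc2)[CH2:6][O:7][O:9][CH2:8]1`, a neutral five-membered ring of three carbons and two neighbouring oxygens. The step drawn here, read from left to right, is a 1,3-dipolar cycloaddition of a carbonyl oxide to an alkene.

Two bonds form. C6-C3 is a new bond from the methylene carbon of the carbonyl oxide to the alkene carbon that holds the methyl group and the aryl ring. O9-C8 is a new bond from the end oxygen of the carbonyl oxide to the methylene end of the alkene. C6-O7 drops to a single bond, and C3-C8 drops to a single bond. The formal charges on O7 and O9 are gone from the product. C3 now has four carbon neighbours: the methyl carbon, the attached carbon of the aryl ring, C6 and C8.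

Electronic energies in the gas phase are used throughout; a reaction energy is the difference between the separate, relaxed molecules of the two sides; both levels are run on one set of geometries, from B3LYP-D3(BJ)/def2-SVP. At B3LYP-D3(BJ)/def2-SVP this step's reaction energy is -63.1 kcal/mol; at B3LYP-D3(BJ)/def2-TZVP it is -55.8 kcal/mol; the shift is +7.3 kcal/mol. Within the class, over 241 counted steps, the median shift is +7.1 kcal/mol, with eight of ten between +6.5 kcal/mol and +8.1 kcal/mol; this step is among those counted and lies inside that span. With a further step of this class in hand, add 7.1 kcal/mol to its reaction energy at B3LYP-D3(BJ)/def2-SVP to estimate the one at B3LYP-D3(BJ)/def2-TZVP, allowing 1.0 kcal/mol (how far the span above reaches from its median); such a margin covers the move from one level to the other and says nothing of the error left at the second. Worked on this step, -63.1 kcal/mol plus 7.1 kcal/mol makes -56.0 kcal/mol; at B3LYP-D3(BJ)/def2-TZVP the calculation gives -55.8 kcal/mol; the difference, 0.2 kcal/mol, is inside the margin. With the geometries unchanged, a better level, ωB97M-V/def2-TZVP, gives this step a reaction energy of -67.3 kcal/mol.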